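`C1CC1[C:9]#[N+:5][O-:1].N#C/[CH:8]=[CH:3]/Cl>>N#C[C@H:8]1[C:9](C2CC2)=[N:5][O:1][C@@H:3]1Cl`

`C1CC1[C:9]#[N+:5][O-:1].CO/[CH:3]=[CH:8]/C#N>>CO[C@H:3]1[O:1][N:5]=[C:9](C2CC2)[C@@H:8]1C#N`

The pair shown is made of two reactions of a single class: from left to right as drawn, a 1,3-dipolar cycloaddition of a nitrile oxide to an alkene each time.

In the chloro member and the methoxy member alike, the left-hand side holds the same nitrile oxide: a cyclopropyl group on C9 of the chain C9, N5, O1, with a formal positive charge on N5 and a formal negative charge on O1. Beside it stands an alkene whose C8 carries a cyano group and whose C3 carries the group that varies. The right-hand side of each member is a single uncharged molecule with a ring of five atoms, running O1, N5, C9, C8, C3. This molecule has two bonds that the left-hand side lacks: C9-C8 and O1-C3. C8-C3 drops to a single bond, and C9-N5, drawn triple on the left, is drawn double on the right. No pair of atoms bonded on the left-hand side is parted on the right-hand side. The one group changed is the substituent on C3: a chlorine atom in the chloro member, a methoxy group bound through its oxygen in the methoxy member. On the left-hand side it sits on the alkene carbon C3, next to C8. On the right-hand side it sits on the ring carbon C3, which also bears O1, and the cyano group stands on the neighbouring ring atom C8.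

One definition serves both members: right-hand side less left-hand side, taken between the separate, relaxed molecules of the two sides; neither the kind of energy nor the medium changes: each number is an electronic reaction energy in the gas phase; a difference of 1.0 kcal/mol or less is too close to call; above that, the lower reaction energy is the more negative or less positive one; at neither level is a structure relaxed again: reactants and products stand as optimised at B3LYP-D3(BJ)/def2-SVP.

The chloro member has a reaction energy of -40.4 kcal/mol at B3LYP-D3(BJ)/def2-SVP, the methoxy member one of -38.5 kcal/mol: a difference of 1.9 kcal/mol, and the chloro member lies lower.

The chloro member's reaction energy at ωB97M-V/def2-TZVP amounts to -48.3 kcal/mol, the methoxy member's to -47.0 kcal/mol; the chloro member's reaction energy is the lower of the two, by 1.3 kcal/mol.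

On paper, the methoxy member's reaction forwards and the chloro member's backwards add up to an exchange, whose energy is the methoxy member's reaction energy less the chloro member's.

On going from B3LYP-D3(BJ)/def2-SVP to ωB97M-V/def2-TZVP the reaction energy of the chloro member shifts by -7.9 kcal/mol, the one of the methoxy member by -8.5 kcal/mol; the difference was +1.9 kcal/mol and becomes +1.3 kcal/mol: a change of 0.6 kcal/mol.

In this class, where 865 pairs of 961 reactions are counted, the median shift of a reaction energy is 7.1 kcal/mol in size, the median change of a difference 0.5 kcal/mol; eight in ten differences change by 1.1 kcal/mol or less; a lower member is named at B3LYP-D3(BJ)/def2-SVP in 624 pairs; at ωB97M-V/def2-TZVP that member stays lower in 542, gives way in none, and the call is too close in 82; this pair was itself counted.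

If a further pair from the class is to be judged, take the difference at ωB97M-V/def2-TZVP to be its value at B3LYP-D3(BJ)/def2-SVP: within 1.1 kcal/mol of that value eight times out of ten; the lower member stays the lower in 542 of 624 pairs that can be ranked; single reaction energies are shifted at least twice as much, 7.1 kcal/mol against 0.5 kcal/mol in the median; whether either level is right in itself, these counts do not say.

This pair: a change of 0.6 kcal/mol in the difference, within the 1.1 kcal/mol that covers eight pairs in ten; and the chloro member keeps the lower reaction energy from B3LYP-D3(BJ)/def2-SVP to ωB97M-V/def2-TZVP.

How often such an estimate holds was counted on some computed cases of the class; for further cases it may hold less often.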